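`CC(C)(C(F)(F)F)[C:1]#[CH:4].C1CO[BH:6]O1>>CC(C)(C(F)(F)F)/[CH:1]=[CH:4]/[B:6]1OCCO1`

`CC(C)(c1ccco1)[C:1]#[CH:4].C1CO[BH:6]O1>>CC(C)(c1ccco1)/[CH:1]=[CH:4]/[B:6]1OCCO1`

One class holds both reactions shown: taken from left to right as drawn, either one is a hydroboration of an alkyne by a free monomeric borane, boron and hydrogen adding to one side over four centres.

Both reactions have the same borane on the left-hand side: a five-membered ring of B6, two oxygen atoms and two carbon atoms, with H6 as the one hydrogen atom on B6. Beside it stands a terminal alkyne, in which C4 carries a hydrogen atom and C1 carries a quaternary carbon with two methyl groups. Each right-hand side is a single molecule, an alkene with the boron ring on C4 and the former H6 on C1. The new bonds are C4-B6 and C1-H6, and B6-H6 is gone; C4-C1, triple on the left-hand side, is a double bond on the right-hand side. The one group that is changed is the fourth substituent on the quaternary carbon. In the trifluoromethyl member it is a trifluoromethyl group; in the 2-furyl member it is a furan ring, joined through the ring carbon next to the ring oxygen. On both sides of either reaction this group stands on the quaternary carbon, bonded to C1. One carbon atom thus lies between the group and C1, and two lie between the group and C4.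

Gas phase and electronic energy are common to the four reaction energies; two reaction energies within 1.0 kcal/mol of each other are too close to call; otherwise the more negative one is named as the lower; at neither level is a structure relaxed again: reactants and products stand as optimised at B3LYP-D3(BJ)/def2-SVP; either member's reaction energy is a difference between the separate, relaxed molecules of the two sides: right-hand side less left-hand side.

The reaction energies at B3LYP/def2-SVP are -50.0 kcal/mol (the trifluoromethyl member) and -48.9 kcal/mol (the 2-furyl member); the two differ by 1.1 kcal/mol, with the trifluoromethyl member the lower.

At B3LYP-D3(BJ)/def2-SVP the trifluoromethyl member shows a reaction energy of -54.5 kcal/mol, the 2-furyl member one of -53.6 kcal/mol: too close to call, the difference being 0.9 kcal/mol.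

The difference, the 2-furyl member's reaction energy less the trifluoromethyl member's, is itself a reaction energy: that of a formal exchange, the 2-furyl member's reaction run forwards and the trifluoromethyl member's run backwards.

The shifts from B3LYP/def2-SVP to B3LYP-D3(BJ)/def2-SVP are -4.5 kcal/mol (the trifluoromethyl member) and -4.7 kcal/mol (the 2-furyl member); the difference reads +1.1 kcal/mol at B3LYP/def2-SVP and +0.9 kcal/mol at B3LYP-D3(BJ)/def2-SVP and so changes by 0.2 kcal/mol.

For 90 counted pairs from 68 reactions of the class, by size, reaction energies shift by 5.5 kcal/mol in the median and differences change by 0.4 kcal/mol; eight in ten differences change by no more than 1.3 kcal/mol; a lower member can be named at B3LYP/def2-SVP in 59 pairs: at B3LYP-D3(BJ)/def2-SVP the same member is lower in 49, the other in 2, and the call is too close in 8; this pair was itself counted for the class.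

Looking ahead to the next pair of this class, the difference at B3LYP-D3(BJ)/def2-SVP can be put equal to the one at B3LYP/def2-SVP, a rule that is off by 1.3 kcal/mol or less eight times out of ten; of the 59 ranked pairs the ranking survives in 49; one reaction energy alone shifts by 5.5 kcal/mol in the median, at least double the 0.4 kcal/mol of a difference; what is measured is the change of level, not the error of either level.

The rule, applied to this pair, misses by 0.2 kcal/mol, within the 1.3 kcal/mol allowed; and a ranking is possible at B3LYP/def2-SVP (the trifluoromethyl member lower) but not at B3LYP-D3(BJ)/def2-SVP.

How often such an estimate holds was counted on some computed cases of the class; for further cases it may hold less often.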